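`CC[N+:3](=[CH2:9])[O-:1].CCC(=O)/[CH:7]=[CH:6]/C`

Begin with the ring, and take nothing on trust: five reacting atoms, O1, N3, C9, C7 and C6, are the ones in which the bonds change, and the drawing says how they are joined. The reaction as drawn is `CC[N+:3](=[CH2:9])[O-:1].CCC(=O)/[CH:7]=[CH:6]/C>>CCC(=O)[C@@H:7]1[CH2:9][N:3](CC)[O:1][C@H:6]1C`. As drawn, from left to right, this step is a 1,3-dipolar cycloaddition of a nitrone to an alkene. On the left, N3 carries an ethyl group, a double bond to the methylene carbon C9 and a single bond to O1, and the formal charges stand on N3, positive, and on O1, negative. The second molecule is an open chain: C7 carries the propanoyl group, C6 carries a methyl group, and C7 and C6 are joined by a double bond. On the right, the same five atoms make a ring, closed through C9-C7 and O1-C6. Two bonds form, C9-C7 and O1-C6. C9-N3 drops to a single bond, and so does C7-C6. The transition state in the calculation is exo, which says that the propanoyl group on the alkene points away from the side of the dipole's middle atom, and s-trans, which says that the carbonyl oxygen of that group lies on the side of its bond to C7 away from the double bond C7-C6.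

Every number has its terms, so state them now. What follows is electronic energy at B3LYP-D3(BJ)/def2-SVP in the gas phase, with each barrier counted from the complex of the two partners, wherever nothing else is named. The bond orders are of Wiberg's kind, in the IAO basis.

A sceptic starts from distances. How far does C9 stand from C7, and O1 from C6, at a point on the climb? The point at 24% of the stretch of the path in which the bonds change has an electronic energy at B3LYP-D3(BJ)/def2-SVP in the gas phase of 9.0 kcal/mol above the complex of the two partners, with 2.61 Å for C9-C7 (bond order 0.09), 2.32 Å for O1-C6 (0.14).

Where does the transition state lie? The transition state is reached at 54% of the stretch of the path in which the bonds change. How high is it? The climb comes out as a 14.9 kcal/mol barrier in electronic energy above the complex of the two partners at B3LYP-D3(BJ)/def2-SVP in the gas phase. A sceptic asks for a second level: what height does it give? Beside the first stands a 17.3 kcal/mol barrier in electronic energy above the complex of the two partners at ωB97M-V/def2-TZVP//B3LYP-D3(BJ)/def2-SVP in the gas phase. How far have the bond changes come at that transition state? Judged by how far the bond changes have come at the transition state, 40% on average (under 40% early, over 60% late), the transition state is central; the per cent of the stretch says where it lies on the way, which is another measure. Along the path the bonds change in one stage.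

Take the two new bonds once more: what do C9-C7 and O1-C6 show in length and bond order beyond the transition state? The point at 76% of the stretch of the path in which the bonds change has an electronic energy at B3LYP-D3(BJ)/def2-SVP in the gas phase of 8.0 kcal/mol above the complex of the two partners, with 1.95 Å for C9-C7 (bond order 0.67), 1.77 Å for O1-C6 (0.68). From the point at 76% of that stretch the energy has 25.1 kcal/mol yet to fall to the minimum at the product end of the path. The calculation puts the step at a -17.1 kcal/mol reaction energy in electronic energy between the minima at the two ends of the path at B3LYP-D3(BJ)/def2-SVP in the gas phase.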